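Notes on one change, starting from the drawing of the phenyl member: `C[N+:1](C)([C@@H:5](c1ccccc1)[CH:3]=[CH2:8])[O-:6]>>C[N:1](C)[O:6][CH2:8]/[CH:3]=[CH:5]/c1ccccc1`. N1 carries two methyl groups, the oxide oxygen O6 and the carbon C5. C5 holds the phenyl ring and C3, and C3 is double-bonded to the end carbon C8. The ethyl member has the same chain, with an ethyl group on C5 in place of the ring: `CC[C@H:5]([CH:3]=[CH2:8])[N+:1](C)(C)[O-:6]>>CC/[CH:5]=[CH:3]/[CH2:8][O:6][N:1](C)C`. Reading across the arrow, C8-O6 forms and C5-N1 breaks, while C3-C5 rises to a double bond and C8-C3 drops to a single bond. So the varied group stands directly on an atom that loses a bond. C5 keeps that group, so in the product it sits on the new double bond.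

The forecaster reasoned that C5 would take on radical or cationic character at the transition state. It also pictured the link between C5 and C3 acquiring double-bond character. A phenyl group should ease both features by conjugation with the ring. An ethyl group would offer no such conjugation. The forecaster expected the phenyl member to have the lower barrier, and it guessed a size for the gap as well.

Now the barriers. Energies are given in electronic energy at ωB97M-V/def2-TZVP//B3LYP-D3(BJ)/def2-SVP in the gas phase and a barrier is counted from the reactant at its lowest located minimum, unless something else is named. The blind forecast that the phenyl member would have the lower barrier holds: the barrier in electronic energy above the reactant at its lowest located minimum at ωB97M-V/def2-TZVP//B3LYP-D3(BJ)/def2-SVP in the gas phase for the phenyl member, 15.5 kcal/mol, is lower than that for the ethyl member, 21.1 kcal/mol. The blind forecast of 2.5 kcal/mol for the gap by which the phenyl member would lie below the other, both barriers taken in electronic energy above the reactant at its lowest located minimum at ωB97M-V/def2-TZVP//B3LYP-D3(BJ)/def2-SVP in the gas phase, came out 3.1 kcal/mol too small. Member against member, the barrier in electronic energy above the reactant at its lowest located minimum at ωB97M-V/def2-TZVP//B3LYP-D3(BJ)/def2-SVP in the gas phase of the phenyl member lies 5.6 kcal/mol below that of the ethyl member.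

Next the transition states, one bond at a time. The bond to take up is C5-N1, on the carbon with the varied group. The bond orders are of Wiberg's kind, in the IAO basis, at B3LYP-D3(BJ)/def2-SVP. How far has it gone? The share of its change in bond order that C5-N1 has made at the transition state of the ethyl member, 57%, is larger than that at the transition state of the phenyl member, 43%, and C5-N1 at the transition state of the ethyl member, 2.13 Å, is longer than that bond at the transition state of the phenyl member, 2.01 Å.

Then C8-O6, at the other end of the chain. The share of its change in bond order that C8-O6 has made at the transition state of the phenyl member, 9%, is smaller than that at the transition state of the ethyl member, 27%, and C8-O6 at the transition state of the phenyl member, 2.66 Å, is longer than that bond at the transition state of the ethyl member, 2.26 Å.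

Inside each member, how do the two bonds stand against each other? At the transition state of the phenyl member, C8-O6 is less advanced than C5-N1, and at the transition state of the ethyl member, C8-O6 is less advanced than C5-N1. As for position along the path, the transition state of the phenyl member is early, and the transition state of the ethyl member is central.

Where the step ends is worth a line too. The reaction energy in electronic energy between the reactant and the product, each at its lowest located minimum at ωB97M-V/def2-TZVP//B3LYP-D3(BJ)/def2-SVP in the gas phase for the ethyl member, -13.0 kcal/mol, is higher than that for the phenyl member, -14.3 kcal/mol.

A second pair of barriers exists for the same two members. The barrier in electronic energy above the reactant at its lowest located minimum at B3LYP-D3(BJ)/def2-SVP in the gas phase for the ethyl member, 10.6 kcal/mol, is higher than that for the phenyl member, 6.0 kcal/mol.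

Does the C8-O6 distance at the transition state go along with the barrier?

In this pair the lower barrier in electronic energy above the reactant at its lowest located minimum at ωB97M-V/def2-TZVP//B3LYP-D3(BJ)/def2-SVP in the gas phase goes with the longer C8-O6 distance at the transition state.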